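What could the forecaster see, and what not? It had the structures in front of it and no number of any calculation. The drawing runs like this: `O=[C:3]1[CH2:9]/[C:5](=C/c2ccncc2)[O:8]1>>O=[C:3]=[CH2:9].C(c1ccncc1)=[C:5]=[O:8]`. As drawn, from left to right, this step is a [2+2] cycloreversion of a 4-alkylidene beta-lactone to two ketenes. On the left, the ring has four atoms: C3, C9, C5 and O8. C3 carries the carbonyl oxygen and is joined to O8 and to the methylene carbon C9. C5 is joined to O8 and to C9, and it also carries a double bond to a carbon outside the ring, which bears the pyridine ring. On the right, C3 and C9 end up in `[CH2:9]=[C:3]=O`, and C5 and O8 end up in `[O:8]=[C:5]=Cc1ccncc1`. Two ring bonds break, C9-C5 and C3-O8. C9-C3 and O8-C5 are drawn single on the left and double on the right.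

What does the drawing leave open? It leaves open how high the barrier stands, how long each breaking bond is at the transition state, and where on the path that transition state sits. All of that has to come from somewhere else.

The forecaster reasoned that the transition state would lack good orbital overlap. It reasoned that the two ketenes would themselves be high in energy. The forecaster argued that opening the small ring would pay back only part of that cost. The forecaster thought that conjugation into the pyridine ring should ease the climb somewhat. The forecaster guessed a value for the barrier from these considerations. The forecaster expected C3-O8 and C9-C5 both to be stretched at the transition state. It reasoned that the four-membered ring could not take one long bond without stretching the other. The forecaster assigned each of the two bonds a length of its own. The forecaster concluded that the ring would be largely open and that the transition state would be central.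

Each of these claims needs a number before it can be judged. What follows is free energy (harmonic, 1 atm) at M06-2X/def2-TZVP on geometries from B3LYP-D3(BJ)/def2-SVP in the gas phase wherever nothing else is named, with each barrier counted from the reactant at its lowest located minimum. What separates the two ends of the step? The calculation arrives at a reaction energy in free energy (harmonic, 1 atm) between the separate, relaxed molecules of the two sides at M06-2X/def2-TZVP//B3LYP-D3(BJ)/def2-SVP in the gas phase that comes to 8.5 kcal/mol. That settles only the balance of the ends, and the climb is a separate question. How high is it? The step carries a barrier of 41.6 kcal/mol in free energy (harmonic, 1 atm) above the reactant at its lowest located minimum at M06-2X/def2-TZVP//B3LYP-D3(BJ)/def2-SVP in the gas phase. The blind forecast of 42.0 kcal/mol for the barrier in free energy (harmonic, 1 atm) above the reactant at its lowest located minimum at M06-2X/def2-TZVP//B3LYP-D3(BJ)/def2-SVP in the gas phase lies 0.4 kcal/mol over the calculated value and counts as a hit.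

A barrier says nothing yet about the shape of the saddle point, so the breaking bonds have to be examined one at a time. What happens to the carbon-carbon bond of the ring? The path opens with a C9-C5 distance of 1.51 Å at the reactant end of the path and reaches a C9-C5 distance of 1.62 Å at the transition state. The forecast of 2.10 Å for C9-C5 is 0.48 Å longer than the calculated value. And the carbon-oxygen bond of the ring? Here the same two points of the path give a C3-O8 distance of 1.40 Å at the reactant end of the path and a C3-O8 distance of 2.38 Å at the transition state. The forecast of 1.95 Å for C3-O8 is 0.43 Å shorter than the calculated value.

Can lengths alone place the transition state on the path? A sceptic would want a second measure, one that runs from the bond as drawn on the left to the bond as drawn on the right. By bond order is meant the Wiberg bond order in the IAO basis, by charge the IAO charge, at B3LYP-D3(BJ)/def2-SVP. The saddle point has a bond order of 0.77 for C9-C5 at the transition state and a bond order of 0.15 for C3-O8. The other two bonds of the ring stand there with a bond order of 1.18 for C9-C3 and a bond order of 1.45 for O8-C5. How far has each breaking bond come? C9-C5 stands at 24% of its change in bond order, and C3-O8 stands at 85% of its change in bond order. On average the two breaking bonds stand at 54% of their change in bond order. The blind forecast that the transition state would be central holds: the transition state is central.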